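`CCC[C@H:3]([CH:1]=[CH2:8])[N+:7](C)(C)[O-:2]`

Two methyl groups, the oxygen O2 and the carbon C3 sit on the nitrogen N7 in the reaction as drawn: `CCC[C@H:3]([CH:1]=[CH2:8])[N+:7](C)(C)[O-:2]>>CCC/[CH:3]=[CH:1]\[CH2:8][O:2][N:7](C)C`. The step drawn here, read from left to right, is a [2,3]-Meisenheimer rearrangement of an allylic amine oxide. The reactant, `[CH2:8]=[CH:1][C@@H:3](CCC)[N+:7](C)(C)[O-:2]`, carries a formal positive charge on N7 and a formal negative charge on O2, and N7 has four bonded neighbours. C3 is a stereocentre: it bears one hydrogen, a propyl chain, N7 and a vinyl group, whose inner carbon is C1 and whose methylene end is C8. The product, `CCC/[CH:3]=[CH:1]\[CH2:8][O:2][N:7](C)C`, is a neutral molecule with no formal charges, and its N7 has three bonded neighbours: two methyl carbons and O2. On the product side, C8-O2 is the new bond, joining the oxygen to the methylene end of the former vinyl group. C3-N7 is lost, and C3 is no stereocentre in the product. C1-C3 rises to a double bond, with the propyl chain on C3 and C8 on C1 drawn cis across it. C8-C1 drops to a single bond, and C8 is now a methylene carbon between C1 and O2. By reaction energy is meant the difference between the reactant and the product, each at its lowest located minimum; both levels are run on one set of geometries, from B3LYP-D3(BJ)/def2-SVP; all energies are electronic energies in the gas phase. At B3LYP-D3(BJ)/def2-SVP this step's reaction energy is -16.0 kcal/mol; at ωB97M-V/def2-TZVP it is -11.9 kcal/mol, a shift of +4.1 kcal/mol. In this class, with 91 steps counted, the shift has its median at +3.3 kcal/mol; +1.3 kcal/mol to +4.1 kcal/mol holds eight of ten; this step, one of those counted, lies at the upper end of that span. For a further step in this class, its reaction energy at B3LYP-D3(BJ)/def2-SVP plus 3.3 kcal/mol stands for the one at ωB97M-V/def2-TZVP, give or take 2.0 kcal/mol, that span's farthest reach from its median; that margin is on the change of level alone; in this class the margin exceeds half of the median shift (2.0 kcal/mol against 3.3 kcal/mol): eight of ten counted steps shift the same way, by anything from +1.3 kcal/mol to +4.1 kcal/mol, so the rule gives the direction rather than the size. This step by the rule: -16.0 kcal/mol plus 3.3 kcal/mol comes to -12.7 kcal/mol; at ωB97M-V/def2-TZVP the calculation gives -11.9 kcal/mol; the difference, 0.8 kcal/mol, is inside the margin; taken over unchanged, the value at B3LYP-D3(BJ)/def2-SVP would lie 4.1 kcal/mol from the one at ωB97M-V/def2-TZVP.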